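The bonds to account for stand in the reaction as drawn, `Clc1ccc([C:8]#[N+:5][S-:1])cc1.c1csc([CH:4]=[CH2:2])n1>>Clc1ccc([C:8]2=[N:5][S:1][C@H:4](c3nccs3)[CH2:2]2)cc1`. C8-C2 and S1-C4 are the new bonds. C2-C4 drops to a single bond, and C8-N5 is drawn triple on the left and double on the right. As drawn, from left to right, this step is a 1,3-dipolar cycloaddition of a nitrile sulfide to an alkene. Partner A is `[S-:1][N+:5]#[C:8]c1ccc(Cl)cc1`, which bears S1, N5 and C8, and partner B is `[CH2:2]=[CH:4]c1nccs1`, which bears C2 and C4.

What sits on the reacting atoms? C8 carries a benzene ring bearing chlorine, C4 carries a five-membered ring holding sulfur and nitrogen, and C2 is a methylene end. S1 and C8 are the two ends of the chain through N5, and each has to reach one carbon of partner B. The ring that closes in the product has five members.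

Several things have to be known before anything can be said about this step. Do the two new bonds arise over one saddle point, or does an intermediate stand between the complex and the product? The path runs in one stage, and its saddle point has a single imaginary frequency of 320i cm-1.

How wide are the two gaps at that point? The optimised structure has C8-C2 at 2.23 Å and S1-C4 at 2.87 Å at the transition state. For comparison, the path closes with C8-C2 at 1.52 Å at the product end of the path and S1-C4 at 1.88 Å.

Distances alone leave open how much bonding is present. By bond order is meant the Wiberg bond order in the IAO basis, by charge the IAO charge, at B3LYP-D3(BJ)/def2-SVP. The saddle point has C8-C2 with a bond order of 0.29 at the transition state and S1-C4 with a bond order of 0.19. It also has C8-N5 with a bond order of 2.10 and C2-C4 with a bond order of 1.60. Where does that place the structure between the two ends of the path? On average the two forming bonds stand at 25% of their change in bond order, and the saddle point is early.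

Which partner gives electrons, and how many? Partner A has given up 0.04 e of charge at the transition state, and partner B has taken up 0.04 e of charge at the transition state. Do the frontier orbitals single out one direction of flow? The gap from the HOMO of partner A to the LUMO of partner B at B3LYP-D3(BJ)/def2-SVP, 4.2 eV, and the gap from the HOMO of partner B to the LUMO of partner A at B3LYP-D3(BJ)/def2-SVP, 4.3 eV, are about the same.

Now the energies, and here the conventions matter: the level is M06-2X/def2-TZVP//B3LYP-D3(BJ)/def2-SVP in the gas phase and the energies are given in free energy (low modes after Grimme, 1 atm), unless something else is named; a barrier is counted from the complex of the two partners. How high is the barrier? The calculation gives a 17.6 kcal/mol barrier in free energy (low modes after Grimme, 1 atm) above the complex of the two partners at M06-2X/def2-TZVP//B3LYP-D3(BJ)/def2-SVP in the gas phase.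

What does it cost, in electronic energy, to bend each partner into shape, and what do the two partners return to each other once bent? The 12.6 kcal/mol of electronic energy to distort partner A, the 3.9 kcal/mol of electronic energy to distort partner B and the electronic interaction energy of -14.4 kcal/mol between them add up to the barrier of 2.1 kcal/mol in electronic energy above the separated molecules at B3LYP-D3(BJ)/def2-SVP in the gas phase.

One question remains: where does the step end? In the calculation it closes with a reaction energy of -32.3 kcal/mol in free energy (low modes after Grimme, 1 atm) between the minima at the two ends of the path at M06-2X/def2-TZVP//B3LYP-D3(BJ)/def2-SVP in the gas phase.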